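Student: This step seems to have several barriers, so which number is the barrier?

Tutor: Start with the drawing: `[CH2:2]=[S+:1][O-:7].c1ccc([C:3]#[CH:4])nc1>>c1ccc([C:3]2=[CH:4][CH2:2][S:1][O:7]2)nc1`. On the left, S1 carries the formal positive charge, with O7, formally negative, on one side and the methylene end C2 doubly bonded on the other. In the alkyne, C3 bears the pyridine ring, joined through the ring carbon next to the nitrogen, and C4 carries a single hydrogen. Two bonds form, C2-C4 and O7-C3, and the atoms S1, O7, C3, C4 and C2 make up a five-membered ring in the product. C2-S1 drops to a single bond, and C3-C4 drops from a triple to a double bond. The step drawn here, read from left to right, is a 1,3-dipolar cycloaddition of a sulfine (a thiocarbonyl oxide) to an alkyne.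

Now the open questions. How high is the saddle point between these two ends? In which kind of energy, and counted from where? Energies are given in electronic energy at ωB97M-V/def2-TZVP//B3LYP-D3(BJ)/def2-SVP in the gas phase, unless something else is named, and a barrier is counted from the separated molecules. On that footing the calculation finds a barrier of 20.2 kcal/mol in electronic energy above the separated molecules at ωB97M-V/def2-TZVP//B3LYP-D3(BJ)/def2-SVP in the gas phase.

Each kind of energy gives its own number for this one saddle point, and we can walk through them in turn. Next in line stands a barrier of 21.1 kcal/mol in electronic energy with zero-point energy above the separated molecules at ωB97M-V/def2-TZVP//B3LYP-D3(BJ)/def2-SVP in the gas phase. Then comes a barrier of 20.8 kcal/mol in enthalpy above the separated molecules at ωB97M-V/def2-TZVP//B3LYP-D3(BJ)/def2-SVP in the gas phase. The move to free energy brings a barrier of 32.6 kcal/mol in free energy (harmonic, 1 atm) above the separated molecules at ωB97M-V/def2-TZVP//B3LYP-D3(BJ)/def2-SVP in the gas phase.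

The treatment of low modes after Grimme gives each vibration an entropy between that of a harmonic oscillator and that of a free rotor, the closer to the rotor the softer the vibration, while zero-point energy and enthalpy stay harmonic. That treatment yields a barrier of 33.6 kcal/mol in free energy (low modes after Grimme, 1 atm) above the separated molecules at ωB97M-V/def2-TZVP//B3LYP-D3(BJ)/def2-SVP in the gas phase. The standard state is the remaining choice. Here the calculation has a barrier of 30.7 kcal/mol in free energy (harmonic, 1 M) above the separated molecules at ωB97M-V/def2-TZVP//B3LYP-D3(BJ)/def2-SVP in the gas phase. Its partner with the low modes treated as just described is a barrier of 31.7 kcal/mol in free energy (low modes after Grimme, 1 M) above the separated molecules at ωB97M-V/def2-TZVP//B3LYP-D3(BJ)/def2-SVP in the gas phase.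

So far every barrier has started from the separated molecules. The two partners also form a complex, which is a zero of its own. Counted from there, the saddle point has a barrier of 23.7 kcal/mol in electronic energy above the complex of the two partners at ωB97M-V/def2-TZVP//B3LYP-D3(BJ)/def2-SVP in the gas phase. The same zero in free energy brings a barrier of 26.5 kcal/mol in free energy (harmonic, 1 M) above the complex of the two partners at ωB97M-V/def2-TZVP//B3LYP-D3(BJ)/def2-SVP in the gas phase.

How far apart do the two zeros lie? Counted from the complex of the two partners the barrier in electronic energy at B3LYP-D3(BJ)/def2-SVP in the gas phase is 6.7 kcal/mol higher than counted from the separated molecules. The depth of the complex is no sharp number here: in a double-zeta basis close partners borrow each other's basis functions, and that lowers both the complex and the transition state by a few kcal/mol against the separated molecules.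

Finally, where does the step lead? The path has a reaction energy in electronic energy between the minima at the two ends of the path at B3LYP-D3(BJ)/def2-SVP in the gas phase that comes to -58.4 kcal/mol. The step has a reaction energy in electronic energy between the minima at the two ends of the path at ωB97M-V/def2-TZVP//B3LYP-D3(BJ)/def2-SVP in the gas phase that comes to -48.7 kcal/mol.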